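`C[C:7](C)=[O+:2][O-:5].COC(=O)CC1([SH:1])CC1`

When H1 stands between S1 and O5, how much of the C7-S1 bond is there?

The step as drawn: `C[C:7](C)=[O+:2][O-:5].COC(=O)CC1([SH:1])CC1>>COC(=O)CC1([S:1][C:7](C)(C)[O:2][OH:5])CC1`. As drawn, from left to right, this step is an addition of the S-H bond of a single thiol molecule across a carbonyl oxide, computed in the gas phase. Who is who: partner A is `C[C:7](C)=[O+:2][O-:5]`, which bears O2, O5 and C7, and partner B is `COC(=O)CC1([SH:1])CC1`, which bears S1 and H1.

C7 carries two methyl groups and is bonded to O2, and O2 to O5; the drawing puts a plus charge on O2 and a minus charge on O5. Partner B carries a three-membered ring, and a methylene links that ring to the ester group. S1 stands on a ring carbon that has no hydrogen. Two bonds form, C7-S1 and O5-H1, and one breaks, S1-H1. C7-O2 drops to a single bond. H1 thus moves from sulfur to the terminal oxygen, and sulfur ends up on C7. Open questions: do the loss of S1-H1 and the gain of O5-H1 run at one pace? Where on the path does the saddle point lie? What does each partner pay to reach it?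

The saddle point shows lengths of 2.92 Å for C7-S1 and 1.30 Å for O5-H1 and 1.58 Å for S1-H1 at the transition state. For scale, take a C7-S1 distance of 1.88 Å at the product end of the path and an O5-H1 distance of 0.98 Å, next to an S1-H1 distance of 1.37 Å at the reactant end of the path. For counting progress, the bond orders are of Wiberg's kind, in the IAO basis, at B3LYP-D3(BJ)/def2-SVP. The computed structure has C7-S1 with a bond order of 0.17 at the transition state, O5-H1 with a bond order of 0.37 and S1-H1 with a bond order of 0.58. As a share of the way, C7-S1 stands at 18% of its change in bond order, O5-H1 stands at 40% of its change in bond order and S1-H1 stands at 38% of its change in bond order. For the pair at H1, O5-H1 and S1-H1 are about equally far along at the transition state, and along the path O5-H1 and S1-H1 change together. For the position on the path, the three forming and breaking bonds have made 32% of their change in bond order on average at the transition state, and the transition state is early. The path has a single stage.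

What moves in the mode that crosses the saddle? The saddle point carries a single imaginary frequency of 707i cm-1. O5-H1 makes up 55% of the stretching of the three forming and breaking bonds in the imaginary mode, S1-H1 makes up 44% of the stretching of the three forming and breaking bonds in the imaginary mode, and C7-S1 makes up 1% of the stretching of the three forming and breaking bonds in the imaginary mode.

Now for energies: the level is ωB97M-V/def2-TZVP//B3LYP-D3(BJ)/def2-SVP in the gas phase, the energies are given in electronic energy and a barrier is counted from the separated molecules, unless something else is named. What does the bending cost each partner? The electronic distortion energy of partner A at B3LYP-D3(BJ)/def2-SVP in the gas phase, 7.5 kcal/mol, is smaller than that of partner B, 13.7 kcal/mol. Once bent, the pair has an electronic interaction energy of -31.0 kcal/mol between the two distorted partners at the transition state at B3LYP-D3(BJ)/def2-SVP in the gas phase. Which orbital pair lies closer? The gap from the HOMO of partner B to the LUMO of partner A at B3LYP-D3(BJ)/def2-SVP, 4.9 eV, is smaller than the gap from the HOMO of partner A to the LUMO of partner B at B3LYP-D3(BJ)/def2-SVP, 6.2 eV.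

How high is the climb? The step has a barrier that comes to -3.7 kcal/mol above the separated molecules, in electronic energy at ωB97M-V/def2-TZVP//B3LYP-D3(BJ)/def2-SVP in the gas phase. Beside it stands a barrier that comes to 8.2 kcal/mol above the complex of the two partners, in electronic energy at ωB97M-V/def2-TZVP//B3LYP-D3(BJ)/def2-SVP in the gas phase. The separated molecules first bind to a complex that lies 11.9 kcal/mol below them; the saddle point lies above that complex and below the separated molecules: hence the minus sign. Where does the step end? The calculation puts it at a reaction energy of -39.5 kcal/mol between the separate, relaxed molecules of the two sides, in electronic energy at ωB97M-V/def2-TZVP//B3LYP-D3(BJ)/def2-SVP in the gas phase.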